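A: Here is the ethyl member as drawn: `CC[C:9]1=[CH:4][CH2:5][CH:11]=[C:3](C)[CH2:6]1>>CC[c:9]1[cH:4][cH:5][cH:11][c:3](C)[cH:6]1.[H][H]`. The methoxy member has the same ring, `CO[C:9]1=[CH:4][CH2:5][CH:11]=[C:3](C)[CH2:6]1`, with a methoxy group where the ethyl group stands.

B: Where does that group sit relative to the reacting atoms?

A: On C9, next to a reacting atom. C9 is bonded to C4 and to C6, and C6 carries H6. C5 carries H5 and lies between C4 and C11. A methyl group stands on C3, the other neighbour of C6, in both members.

B: Which bonds have to change?

A: C6-H6 breaks, H5-C5 breaks and H5-H6 forms. The ring ends as an arene: `CCc1cccc(C)c1` for the ethyl member, `COc1cccc(C)c1` for the methoxy member.

B: What would one guess from these structures alone?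

A: The forecaster reasoned that the ethyl group would behave almost like no substituent at all. It reasoned that a methoxy group would give electron density to the double bond at C9 and stabilise the reactant a little. It expected that density to spread over the ring at the transition state and to reach C6. It thought the extra density on C6 would ease the loss of the two hydrogens. The forecaster judged that this help at the transition state would outweigh the help to the reactant. The forecaster concluded that the methoxy member should have the lower barrier, by a small gap. Barriers are counted from the reactant at its lowest located minimum; unless something else is named they are given in electronic energy, in the gas phase, at ωB97M-V/def2-TZVP//B3LYP-D3(BJ)/def2-SVP. On the direction of the effect, the blind forecast that the methoxy member would have the lower barrier does not hold: the barrier in electronic energy above the reactant at its lowest located minimum at ωB97M-V/def2-TZVP//B3LYP-D3(BJ)/def2-SVP in the gas phase for the ethyl member, 50.6 kcal/mol, is lower than that for the methoxy member, 53.2 kcal/mol. The blind forecast of 1.5 kcal/mol for the gap by which the methoxy member would lie below the other, both barriers taken in electronic energy above the reactant at its lowest located minimum at ωB97M-V/def2-TZVP//B3LYP-D3(BJ)/def2-SVP in the gas phase, came out 4.1 kcal/mol too large.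

B: How do the two barriers stand, then?

A: The barrier in electronic energy above the reactant at its lowest located minimum at ωB97M-V/def2-TZVP//B3LYP-D3(BJ)/def2-SVP in the gas phase of the methoxy member lies 2.6 kcal/mol above that of the ethyl member.

B: Now the transition states. Which bonds do you look at, with the group on C9?

A: C6-H6 is the bond next to the group, and H5-C5 is the one to set beside it. H5-C5 at the transition state of the ethyl member, 1.51 Å, and C6-H6, 1.50 Å, are about the same. H5-C5 at the transition state of the methoxy member, 1.51 Å, and C6-H6, 1.50 Å, are about the same.

B: And how far has each of the two changed in bond order?

A: Bond orders are Wiberg bond orders in the IAO basis, at B3LYP-D3(BJ)/def2-SVP. H5-C5 and C6-H6 are about equally far along at the transition state of the ethyl member, and at the transition state of the methoxy member, H5-C5 and C6-H6 are about equally far along.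

B: What about H5-H6, the forming bond, and the evenness of the whole change?

A: The two members are about the same in the H5-H6 distance, the H5-C5 distance, the C6-H6 distance, the mean share of their change in bond order that the three forming and breaking bonds have made and the synchronicity, all at the transition state. As for the place of the saddle point on the path, the transition state is central in both members.

B: Where does the step end?

A: Both members end at the arene and a hydrogen molecule. The reaction energy in electronic energy between the separate, relaxed molecules of the two sides at ωB97M-V/def2-TZVP//B3LYP-D3(BJ)/def2-SVP in the gas phase for the methoxy member, 4.7 kcal/mol, is higher than that for the ethyl member, 2.8 kcal/mol.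

B: What does the geometry's own level give for the barriers?

A: The barrier in electronic energy above the reactant at its lowest located minimum at B3LYP-D3(BJ)/def2-SVP in the gas phase for the ethyl member, 46.8 kcal/mol, is lower than that for the methoxy member, 49.2 kcal/mol.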